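`C=C[C:5]#[N+:3][O-:2].CO[C:9]#[CH:7]>>C=C[c:5]1[n:3][o:2][cH:7][c:9]1OC`

`C=C[C:5]#[N+:3][O-:2].CC(C)(C)[C:9]#[CH:7]>>C=C[c:5]1[n:3][o:2][cH:7][c:9]1C(C)(C)C`

The pair shown is made of two reactions of a single class: each time, from left to right as drawn, a 1,3-dipolar cycloaddition of a nitrile oxide to an alkyne.

A single group separates the two reactions: the methoxy member carries a methoxy group on C9, and the tert-butyl member carries a tert-butyl group on that atom. On the left-hand side of each reaction stand two molecules. One, in both members, is a nitrile oxide with a vinyl group on C5, a triple bond C5-N3, and N3 joined to O2, with a formal positive charge on N3 and a formal negative charge on O2. The other is a terminal alkyne, with a triple bond C9-C7, a hydrogen on C7 and the varied group on C9. On the right-hand side stands one molecule, built on a ring of five atoms running O2, N3, C5, C9, C7. Two bonds are new: C5-C9 forms and O2-C7 forms. C5-N3 and C9-C7, triple on the left-hand side, are ring bonds on the right-hand side, and the two formal charges are gone. No pair of bonded atoms is separated. The varied group sits on C9 on both sides, directly on an atom whose bonds change: through its oxygen in the methoxy member, through its quaternary carbon in the tert-butyl member. On the right-hand side it stands on the ring, next to C5 and C7.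

Only the level changes; the reaction energies stay electronic and in the gas phase; the structures of reactants and products were optimised once, at B3LYP-D3(BJ)/def2-SVP, and both levels use them; for both members the reaction energy is taken between the separate, relaxed molecules of the two sides, right-hand side less left-hand side; which member has the lower, that is the more negative, reaction energy is said only for differences above 1.0 kcal/mol. At B3LYP/def2-SVP the methoxy member shows a reaction energy of -78.9 kcal/mol, the tert-butyl member one of -69.4 kcal/mol; the difference comes to 9.5 kcal/mol, and the lower value belongs to the methoxy member. The reaction energies at B3LYP-D3(BJ)/def2-SVP are -84.5 kcal/mol (the methoxy member) and -77.1 kcal/mol (the tert-butyl member); the difference comes to 7.4 kcal/mol, and the lower value belongs to the methoxy member. The tert-butyl member's reaction energy less the methoxy member's equals the energy of an exchange on paper, in which the tert-butyl member's reaction runs forwards and the methoxy member's backwards. The shifts from B3LYP/def2-SVP to B3LYP-D3(BJ)/def2-SVP are -5.6 kcal/mol (the methoxy member) and -7.7 kcal/mol (the tert-butyl member); that takes the difference from +9.5 kcal/mol to +7.4 kcal/mol: a change of 2.1 kcal/mol. For 245 counted pairs from 172 reactions of the class, this change of level shifts a reaction energy by 6.4 kcal/mol and the difference within a pair by 0.4 kcal/mol, median sizes; in eight pairs out of ten the difference changes by at most 0.9 kcal/mol; 162 pairs can be ranked at B3LYP/def2-SVP, and at B3LYP-D3(BJ)/def2-SVP the ranking is unchanged in 144, reversed in none and lost, as too close, in 18; this pair is one of the pairs counted for the class. If a further pair from the class is to be judged, the difference at B3LYP/def2-SVP serves as the estimate at B3LYP-D3(BJ)/def2-SVP, to within 0.9 kcal/mol eight times out of ten; of the 162 ranked pairs the ranking survives in 144; single reaction energies are shifted at least twice as much, 6.4 kcal/mol against 0.4 kcal/mol in the median; the counts compare one setting with the other and give no verdict on either level. The rule, applied to this pair, misses by 2.1 kcal/mol, outside the 0.9 kcal/mol allowed; at B3LYP/def2-SVP as at B3LYP-D3(BJ)/def2-SVP, the lower reaction energy belongs to the methoxy member.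

How often such an estimate holds was counted on some computed cases of the class; for further cases it may hold less often.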